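In the step `C[C:5](C)=[N:4]N[CH:9]=[O:3]>>C[C:5]1(C)[O:3][CH:9]2N[N:4]21`, two methyl groups sit on C5, a hydrogen sits on C9, and the nitrogen between N4 and C9 carries a hydrogen as well. The steps of one class all share one pattern of changing bonds between the same elements; in this step a carbon-nitrogen bond forms, a carbon-oxygen bond forms, a carbon-nitrogen double bond becomes a single bond and a carbon-oxygen double bond becomes a single bond; the members are steps that start from one molecule, taken from two public data sets and computed anew. The sorting looks at the changing bonds and at which of them share an atom, at nothing beyond in the molecule; the members hold up to 8 non-hydrogen atoms. The reactant is an open-chain hydrazone whose formyl group stands on the nitrogen next to N4. Its backbone of heavy atoms runs from C5 through N4, that nitrogen and C9 to O3, and the bonds at the two ends of this chain, C5-N4 and C9-O3, are drawn double. O3 is bonded to C9 alone. The new C9-N4 bond joins the formyl carbon to N4, across the nitrogen between them. The new C5-O3 bond joins the formyl oxygen to the carbon with the methyl groups. In the same step, C9-O3 drops to a single bond and C5-N4 drops to a single bond. The product is a bicycle with no double bond: a ring of four atoms, C5, O3, C9 and N4, shares the C9-N4 bond with a ring of three atoms closed by the other nitrogen. C9 now bears O3, N4, that nitrogen and its hydrogen; C5 bears O3, N4 and the two methyl groups; O3 bears C5 and C9; N4 bears C5, C9 and the other nitrogen. Counted from the minimum at the reactant end of the path: electronic energies, gas phase, geometries from B3LYP-D3(BJ)/def2-SVP throughout. The barrier of this step: 73.0 kcal/mol at M06-2X/def2-TZVP; 70.8 kcal/mol at ωB97M-V/def2-TZVP; the move, -2.2 kcal/mol. Among the 36 steps of its class computed alike the median move is -1.5 kcal/mol; between -2.5 kcal/mol and -0.4 kcal/mol lie eight of ten: this step lies inside that span. A next step of this class computed alike: its barrier at M06-2X/def2-TZVP plus the class's median, give or take 1.1 kcal/mol, is what to expect at ωB97M-V/def2-TZVP: it held in eight of ten or more of these steps. 2.2 kcal/mol is this step's miss with nothing added, 0.7 kcal/mol its miss with the median added (73.0 kcal/mol gives 71.5 kcal/mol, against 70.8 kcal/mol at ωB97M-V/def2-TZVP); the second is within the allowance. This step is itself among the 36 steps counted.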